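Look at the two molecules in front of you: the azide `C=CC[N:3]=[N+:8]=[N-:6]` and the alkene `C/[CH:5]=[CH:7]\CO`. What sits on the reacting atoms? N3 carries the allyl group, N8 stands in the middle of the nitrogen chain, and N6 at the other end bears no group at all. On the alkene, C5 carries a methyl group and C7 carries a hydroxymethyl group. The two alkene carbons are therefore different, and you have two ways to join them to the two end nitrogens.

Which bonds does each way make? Path 2 is drawn as `C=CC[N:3]=[N+:8]=[N-:6].C/[CH:5]=[CH:7]\CO>>C=CC[N:3]1[N:8]=[N:6][C@@H:5](C)[C@H:7]1CO`. Here N3-C7 forms and N6-C5 forms, and the hydroxymethyl carbon ends up bonded to the allyl-bearing nitrogen. Path 1 is drawn as `C=CC[N:3]=[N+:8]=[N-:6].C/[CH:5]=[CH:7]\CO>>C=CC[N:3]1[N:8]=[N:6][C@@H:7](CO)[C@H:5]1C`. Here N3-C5 forms and N6-C7 forms, and the hydroxymethyl carbon ends up bonded to N6. On both paths, C5-C7 and N3-N8 each drop to a single bond. Each product holds a five-membered ring of N3, N8, N6 and the two former alkene carbons.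

From the structures alone, what would you guess? The forecaster reasoned that the hydroxymethyl group, as the larger group, should prefer a place beside the bare N6. It reasoned that path 2 would have to bring that group close to the allyl group. The forecaster thought that the hydroxyl group could also reach toward N6 on path 1 and should help that transition state. The forecaster expected that these advantages would outweigh a slight inductive preference for path 2, and that path 1 would have the lower barrier.

The setting, unless another is named: electronic energy, ωB97M-V/def2-TZVP//B3LYP-D3(BJ)/def2-SVP, the gas phase, with a barrier measured from the separated molecules. The blind forecast that path 1 would have the lower barrier does not hold: the barrier in electronic energy above the separated molecules at ωB97M-V/def2-TZVP//B3LYP-D3(BJ)/def2-SVP in the gas phase on path 2, 18.0 kcal/mol, and that on path 1, 17.3 kcal/mol, are about the same.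

Now walk along each path to its transition state, where the reacting atoms form a ring of five atoms. What does path 2 look like there? The optimised structure has lengths of 2.18 Å for N3-C7 and 2.13 Å for N6-C5 at the transition state of path 2. How far have these two bonds come? Bond orders are Wiberg bond orders in the IAO basis, at B3LYP-D3(BJ)/def2-SVP. N3-C7 has made 32% of its change in bond order at the transition state of path 2, and N6-C5 has made 37% of its change in bond order.

Turn now to path 1, with the opposite pairing of atoms. Its saddle point has lengths of 2.19 Å for N3-C5 and 2.15 Å for N6-C7 at the transition state of path 1. Once again, ask how far the bonds have come. N3-C5 has made 31% of its change in bond order, and N6-C7 has made 36% of its change in bond order. What can you say of the two saddle points on the scale of the whole path? The transition state is early in both paths.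

So set the two barriers side by side. The barrier in electronic energy above the separated molecules at ωB97M-V/def2-TZVP//B3LYP-D3(BJ)/def2-SVP in the gas phase of path 1 and that of path 2 lie 0.7 kcal/mol apart, which counts as about the same. Path 1 and path 2 lie too close to name a winner.

What about the two products, each with its own placing of the methyl and hydroxymethyl groups on the ring? The reaction energy in electronic energy between the separate, relaxed molecules of the two sides at ωB97M-V/def2-TZVP//B3LYP-D3(BJ)/def2-SVP in the gas phase on path 1, -36.3 kcal/mol, is lower than that on path 2, -33.5 kcal/mol.

You can also look at a second pair of barriers for the same two paths. The barrier in electronic energy above the separated molecules at B3LYP-D3(BJ)/def2-SVP in the gas phase on path 1, 10.4 kcal/mol, is lower than that on path 2, 11.5 kcal/mol.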